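For the step `C[C:4]#[N+:7][CH2-:3].CCC/[CH:8]=[CH:1]/C>>CCC[C@@H:8]1[C:4](C)=[N:7][CH2:3][C@H:1]1C`, which bonds change, what sits at the reacting atoms, and what does the barrier come to?

The step drawn here, read from left to right, is a 1,3-dipolar cycloaddition of a nitrile ylide to an alkene.

C4-C8 and C3-C1 are the two bonds to be made, and none is drawn as broken outright; C8-C1 drops to a single bond. The ylide `[CH2-:3][N+:7]#[C:4]C` is a chain of C3, N7 and C4: C3 is a methylene end with the formal negative charge, N7 has the formal positive charge, and C4 carries a methyl group. The alkene `C/[CH:1]=[CH:8]/CCC` is a hexene in which C8 carries a propyl group and C1 a methyl group, each with one hydrogen, and these two groups are drawn trans across the double bond. The product `CCC[C@@H:8]1[C:4](C)=[N:7][CH2:3][C@H:1]1C` has a new five-membered ring of C4, N7, C3, C1 and C8, with a carbon-nitrogen double bond in place of the ylide's triple bond, and C8 and C1 are now stereocentres.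

Counted from the separated molecules: electronic energies, gas phase, geometries from B3LYP-D3(BJ)/def2-SVP throughout. -0.4 kcal/mol: by so much this step's barrier moves from M06-2X/def2-TZVP, 9.3 kcal/mol, to ωB97M-V/def2-TZVP, 8.9 kcal/mol. Computed alike, 250 steps of its class show a median move of -0.2 kcal/mol; eight of ten of those steps lie between -0.5 kcal/mol and +0.1 kcal/mol: this step lies inside that span. In the median the class hardly moves, by -0.2 kcal/mol: what matters is the allowance; take the barrier at M06-2X/def2-TZVP of a next step computed alike and add the median of its class; the barrier at ωB97M-V/def2-TZVP should lie within 0.3 kcal/mol of that: eight of ten or more of the steps counted came within the allowance. Left as they are, this step's two barriers are 0.4 kcal/mol apart; after the median is added the sum, 9.1 kcal/mol, stands 0.2 kcal/mol away, within the allowance. This step belongs to the 250 steps counted.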